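In `C[C@@H:7]1[C@H](O)C[C@@H:9]1[OH:4]>>C[CH2:7][C@H](O)C[CH:9]=[O:4]`, C7-H4 forms, while O4-H4 and C7-C9 break. A carbon-hydrogen bond forms, a carbon-carbon bond breaks, a hydrogen-oxygen bond breaks and a carbon-oxygen single bond becomes a double bond: this pattern the step shares with the other members of its class, steps that start from one molecule, all from two public data sets, all recomputed at one level. For the class it counts which bonds change and which of them share an atom, nothing else in the molecule; no member has more than 10 non-hydrogen atoms. The reactant `C[C@@H:7]1[C@H](O)C[C@@H:9]1[OH:4]` is a neutral cyclobutane diol, a saturated ring of four carbon atoms: C7, C9, a methylene carbon and a carbinol carbon. C7 and C9 are direct neighbours in this ring. C7 bears a methyl group and one hydrogen, and its other ring neighbour is the carbinol carbon, which carries the second hydroxyl group. C9 bears one hydrogen and the hydroxyl group made up of O4 and H4, and its other ring neighbour is the methylene carbon. As drawn, C7 and C9 are both stereocentres. At the saddle point the reacting atoms C7, C9, O4 and H4 form a ring of four atoms. The product `C[CH2:7][C@H](O)C[CH:9]=[O:4]` is an open-chain hydroxy aldehyde. C9-O4 rises to a double bond, and C9, still bearing its one hydrogen, is now the aldehyde carbon at the end of the chain. C7 now carries the former H4 as its second hydrogen and is a methylene carbon between the methyl group and the carbinol carbon. Neither C7 nor C9 is a stereocentre in the product. The two barriers are taken from the minimum at the reactant end of the path; one level serves throughout, B3LYP-D3(BJ)/def2-SVP, for geometries and harmonic frequencies too; free energies are for an ideal gas at 1 atm, 298.15 K; in this class one molecule passes through the saddle point. Three terms lead from the electronic barrier to the free energy of activation: zero-point energy, thermal enthalpy, and minus the temperature times the entropy, each as a change. In free energy the barrier of this step reads 71.7 kcal/mol, in electronic energy 75.9 kcal/mol: they differ by the correction, -4.2 kcal/mol. By itself the entropy term is -0.1 kcal/mol: on one molecule's way to the saddle point, translation and nearly all rotation stay as they were. 191 steps counted for the class: a median correction of -5.2 kcal/mol, four in five between -6.4 kcal/mol and -3.9 kcal/mol; this step's correction lies inside that range. Taking 5.2 kcal/mol off the electronic barrier of each of these steps gave the one in free energy to within 1.3 kcal/mol in at least four cases in five: the margin to keep. Tried on this step: 75.9 kcal/mol with 5.2 kcal/mol taken off comes to 70.7 kcal/mol; the calculation gives 71.7 kcal/mol: 1.0 kcal/mol off, inside the margin.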